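`C/[C:3](C1OCCO1)=[S+:8]\[O-:6].FC(F)(F)[C:1]#[CH:9]>>C[C@@:3]1(C2OCCO2)[S:8][O:6][C:1](C(F)(F)F)=[CH:9]1`

`C/[C:3](c1ccc(Cl)cc1)=[S+:8]\[O-:6].FC(F)(F)[C:1]#[CH:9]>>C[C@:3]1(c2ccc(Cl)cc2)[S:8][O:6][C:1](C(F)(F)F)=[CH:9]1`

Each of the two reactions drawn here, read from left to right, is a 1,3-dipolar cycloaddition of a sulfine (a thiocarbonyl oxide) to an alkyne.

The single change between the two structures is the group on C3 of the sulfine. The 1,3-dioxolan-2-yl member carries there a saturated ring of three carbons and two oxygens, bound through the carbon that lies between the two oxygens. The 4-chlorophenyl member carries a benzene ring with a chlorine atom opposite the point of attachment. All else in the drawings is common to both members. C3 also bears a methyl group and is doubly bonded to S8. S8 carries a formal positive charge and is singly bonded to O6, which carries a formal negative charge. The partner is a terminal alkyne with a triple bond between C1 and C9: C1 bears a trifluoromethyl group and C9 a hydrogen. Two bonds form, C3-C9 and O6-C1. C3-S8 drops to a single bond, and C9-C1 drops to a double bond. The changed group therefore sits directly on a reacting atom, C3, which gains a bond to C9. Each product is a neutral ring of five atoms, running from C3 through S8, O6, C1 and C9 back to C3, with the double bond between C1 and C9. The trifluoromethyl group stays on C1. C3 now carries four different substituents: the methyl group, the changed group, S8 and C9.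

Two barriers that lie 1.0 kcal/mol or less apart count as too close to call; every barrier below is an electronic energy in the gas phase; both members' barriers are counted from the separated molecules; the energies at both levels rest on the geometries optimised at B3LYP-D3(BJ)/def2-SVP. The 1,3-dioxolan-2-yl member comes to a barrier of 10.7 kcal/mol at B3LYP-D3(BJ)/def2-SVP, the 4-chlorophenyl member to one of 10.4 kcal/mol; the gap, 0.3 kcal/mol, is too close to call. The 1,3-dioxolan-2-yl member's barrier stands at 20.6 kcal/mol and the 4-chlorophenyl member's at 19.4 kcal/mol at ωB97M-V/def2-TZVP: the 4-chlorophenyl member has the lower one, by 1.2 kcal/mol. From B3LYP-D3(BJ)/def2-SVP to ωB97M-V/def2-TZVP the 1,3-dioxolan-2-yl member's barrier moves by +9.9 kcal/mol and the 4-chlorophenyl member's by +9.0 kcal/mol; taken as the 4-chlorophenyl member's barrier less the 1,3-dioxolan-2-yl member's, the gap is -0.3 kcal/mol at B3LYP-D3(BJ)/def2-SVP and -1.2 kcal/mol at ωB97M-V/def2-TZVP, a move of 0.9 kcal/mol. Among 562 counted pairs that 457 reactions of the class form, the same change of level moves a barrier by 10.3 kcal/mol in the median and a pair's gap by 0.5 kcal/mol, sizes without sign; eight of ten gaps move by 1.1 kcal/mol or less; 276 of the pairs have a gap that is called at B3LYP-D3(BJ)/def2-SVP: at ωB97M-V/def2-TZVP the order is kept in 214 of these, turned round in none and too close to call in 62; this pair is one of those counted. If a further pair of this class is in question, the estimate of the gap at ωB97M-V/def2-TZVP is the gap at B3LYP-D3(BJ)/def2-SVP, to within 1.1 kcal/mol in eight cases of ten; a single barrier is another matter: its median move, 10.3 kcal/mol, is at least twice the gap's, 0.5 kcal/mol; these numbers are on the change of level alone, not on how true either level is. This pair's gap moves by 0.9 kcal/mol, within the 1.1 kcal/mol that eight of ten keep; and an order that cannot be called at B3LYP-D3(BJ)/def2-SVP is called at ωB97M-V/def2-TZVP: the lower barrier is the 4-chlorophenyl member's.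

How often such an estimate holds was counted on some computed cases of the class; for further cases it may hold less often.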